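Look at what sits on the reacting atoms of `C1=N[C@H:6]2C[C@H:2]2[O:5]1>>C1=N[CH2:6]C[C-:2]=[O+:5]1`: C2 carries O5 and H2, and its neighbour C6 carries a ring nitrogen. Sorted by what happens to the bonds, this step stands with steps that start from one molecule, from two public data sets, recomputed at one level, in which likewise a carbon-hydrogen bond forms, a carbon-carbon bond breaks, a carbon-hydrogen bond breaks and a carbon-oxygen single bond becomes a double bond. The class takes in which changing bonds share an atom and leaves out all else in a structure; in size the members go up to 10 non-hydrogen atoms.

What is the reactant? It is a bicycle of two fused rings that share the C2-C6 bond. The three-membered ring, all carbon, holds C2, C6 and one methylene carbon. The five-membered ring holds C2, C6, the nitrogen, one further carbon and O5; that further carbon is double-bonded to the nitrogen and single-bonded to O5. Besides its ring bonds, C6 bears one hydrogen, and C2 bears H2.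

Which bonds change? C2-H2 breaks and C6-H2 forms, with H2 ending up on the neighbouring ring carbon. C2-C6 breaks in the same step, and C2-O5 rises to a double bond.

What is new in the product? The fused pair has given way to a single six-membered ring, in which the methylene carbon now stands between C2 and C6. C6 has become a second methylene group, with the former H2 as one of its hydrogens. C2 bears no hydrogen and a formal negative charge, and O5 bears a formal positive charge.

B3LYP-D3(BJ)/def2-SVP, gas phase, for energies, geometries and harmonic frequencies alike; in this class one molecule passes through the saddle point, and both barriers count from the minimum at the reactant end of the path. To the electronic barrier is added the change in zero-point energy, the energy that a molecule's vibrations keep even at absolute zero. In electronic energy the barrier is 62.6 kcal/mol, with zero-point energy 59.3 kcal/mol: this step's correction comes to -3.3 kcal/mol. Over 199 counted steps of the class: a median correction of -4.3 kcal/mol, -5.3 kcal/mol to -3.2 kcal/mol for four in five; this step's correction lies inside that range. On a further step of the class take 4.3 kcal/mol off the electronic barrier and keep a margin of 1.1 kcal/mol: that held in at least four of five counted steps. The rule's answer for this step is 58.3 kcal/mol, the calculated barrier 59.3 kcal/mol; they part by 1.0 kcal/mol: inside the margin.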